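Look first at what is drawn: `Cl/[CH:5]=[CH:1]/[CH:7]=[CH2:9].Fc1cccc(C[CH:3]=[O:4])c1>>Fc1cccc(C[C@H:3]2[C@@H:5](Cl)[CH:1]=[CH:7][CH2:9][O:4]2)c1`. What sits on the reacting atoms? At one end of the diene, C5 carries the chlorine, and at the other end C9 is a bare methylene end. On the aldehyde, C3 holds a hydrogen and a methylene link to the benzene ring with its fluorine, and O4 is the carbonyl oxygen.

The step drawn here, read from left to right, is a hetero-Diels-Alder reaction of a diene with a heterodienophile.

What has to change? Two bonds form, C5-C3 and C9-O4, and the product has a ring of six atoms. C3-O4 drops to a single bond, C5-C1 and C7-C9 drop to single bonds, and C1-C7 rises to a double bond. The path you are following is the endo one.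

What would you guess from these structures alone? The forecaster reasoned that the lack of an electron-withdrawing group on the carbonyl carbon would leave the carbon-oxygen double bond a modest dienophile. It thought the chlorine on C5 would make the diene somewhat less nucleophilic. The forecaster concluded that the barrier should sit above that of an all-carbon case between unactivated partners. The forecaster reasoned that trading a carbon-oxygen pi bond and a carbon-carbon pi bond for two new single bonds should release energy. It expected a smaller release than in the all-carbon variant, because the carbonyl pi bond should be strong.

How high is the climb, then? Here the level is ωB97M-V/def2-TZVP//B3LYP-D3(BJ)/def2-SVP in the gas phase, energies are told in electronic energy and a barrier is measured from the separated molecules, save where something else is named. The calculation gives a barrier of 23.5 kcal/mol in electronic energy above the separated molecules at ωB97M-V/def2-TZVP//B3LYP-D3(BJ)/def2-SVP in the gas phase. The blind forecast of 28.0 kcal/mol for the barrier in electronic energy above the separated molecules at ωB97M-V/def2-TZVP//B3LYP-D3(BJ)/def2-SVP in the gas phase lies 4.5 kcal/mol over the calculated value.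

What happens at the other levels? Keeping the structures of the saddle point and of the minima on both sides as B3LYP-D3(BJ)/def2-SVP gave them, the barrier in electronic energy above the separated molecules in the gas phase is 16.0 kcal/mol at B3LYP-D3(BJ)/def2-SVP, 23.7 kcal/mol at M06-2X/def2-TZVP, 19.4 kcal/mol at PBE0-D3(BJ)/def2-TZVP, 20.2 kcal/mol at ωB97X-D/def2-SVP and 23.5 kcal/mol at ωB97M-V/def2-TZVP. Take the shifts in turn: with B3LYP-D3(BJ)/def2-SVP as the reference, M06-2X/def2-TZVP//B3LYP-D3(BJ)/def2-SVP gives a barrier, counted from the separated molecules, that is 7.7 kcal/mol higher, in electronic energy in the gas phase. Next, with B3LYP-D3(BJ)/def2-SVP as the reference, PBE0-D3(BJ)/def2-TZVP//B3LYP-D3(BJ)/def2-SVP gives a barrier, counted from the separated molecules, that is 3.4 kcal/mol higher, in electronic energy in the gas phase. Finally, with B3LYP-D3(BJ)/def2-SVP as the reference, ωB97X-D/def2-SVP//B3LYP-D3(BJ)/def2-SVP gives a barrier, counted from the separated molecules, that is 4.2 kcal/mol higher, in electronic energy in the gas phase.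

Now, where does the step lead? You get a reaction energy that comes to -17.8 kcal/mol in electronic energy between the minima at the two ends of the path at B3LYP-D3(BJ)/def2-SVP in the gas phase. You also get a reaction energy that comes to -19.3 kcal/mol in electronic energy between the minima at the two ends of the path at ωB97M-V/def2-TZVP//B3LYP-D3(BJ)/def2-SVP in the gas phase. The step also has a reaction energy that comes to -29.2 kcal/mol in electronic energy between the separate, relaxed molecules of the two sides at ωB97M-V/def2-TZVP//B3LYP-D3(BJ)/def2-SVP in the gas phase. The blind forecast of -13.0 kcal/mol for the reaction energy in electronic energy between the separate, relaxed molecules of the two sides at ωB97M-V/def2-TZVP//B3LYP-D3(BJ)/def2-SVP in the gas phase lies 16.2 kcal/mol over the calculated value.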